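How does replacing trimethylsiloxy by phenoxy change the barrier and the transition state of the reaction `C[Si](C)(C)O/[CH:5]=[CH:1]/[CH:3]=[CH2:7].N#C[C:2]#[C:9]C#N>>C[Si](C)(C)O[C@@H:5]1[CH:1]=[CH:3][CH2:7][C:2](C#N)=[C:9]1C#N`?

As drawn, the diene is the four-carbon chain C5, C1, C3, C7, with double bonds at C1-C5 and C7-C3. An oxygen sits on C5, and C7 is a methylene end. The alkyne carbons C2 and C9 each carry a cyano group. Two bonds form, C7-C2 and C5-C9, and a ring of six atoms closes. C7-C3 and C1-C5 drop to single bonds and C2-C9 drops from a triple to a double bond, while C3-C1 rises to a double bond. In the product, C5 is a ring carbon that still carries the oxygen.

The group that varies stands on C5, an atom that gains a bond: trimethylsiloxy in `C=C/C=C/O[Si](C)(C)C`, phenoxy in `C=C/C=C/Oc1ccccc1`. The difference itself lies one atom further off, on the oxygen.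

The forecaster reasoned that the barrier would depend mainly on the electron density that the oxygen could push into the diene. It expected the benzene ring of the phenoxy group to drain part of that donation. The forecaster argued that the trimethylsiloxy oxygen would face no competing acceptor. The forecaster concluded that the trimethylsiloxy member should have the lower barrier, and it judged how wide that gap would be.

What follows is electronic energy at ωB97M-V/def2-TZVP on geometries from B3LYP-D3(BJ)/def2-SVP in the gas phase, with each barrier counted from the separated molecules, wherever nothing else is named. The blind forecast that the trimethylsiloxy member would have the lower barrier holds: the barrier in electronic energy above the separated molecules at ωB97M-V/def2-TZVP//B3LYP-D3(BJ)/def2-SVP in the gas phase for the phenoxy member, 13.7 kcal/mol, is higher than that for the trimethylsiloxy member, 10.8 kcal/mol. On the size of the gap, the blind forecast of 2.5 kcal/mol for the gap by which the trimethylsiloxy member would lie below the other, both barriers taken in electronic energy above the separated molecules at ωB97M-V/def2-TZVP//B3LYP-D3(BJ)/def2-SVP in the gas phase, came out 0.4 kcal/mol too small, which counts as a hit. From one member to the other, the barrier in electronic energy above the separated molecules at ωB97M-V/def2-TZVP//B3LYP-D3(BJ)/def2-SVP in the gas phase of the phenoxy member lies 2.9 kcal/mol above that of the trimethylsiloxy member.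

The two transition states come next, bond by bond. For the progress of each bond, the bond orders are of Wiberg's kind, in the IAO basis, at B3LYP-D3(BJ)/def2-SVP. Start from C5-C9, the bond made at the carbon that bears the group, and set it beside C7-C2. C7-C2 is further along than C5-C9 at the transition state of the trimethylsiloxy member, and C7-C2 is further along than C5-C9 at the transition state of the phenoxy member. The two members are about the same in the mean share of their change in bond order that the two forming bonds have made, the share of its change in bond order that C7-C2 has made and the share of its change in bond order that C5-C9 has made, all at the transition state. On the position along the path, the transition state is early in both members. As for how evenly the two bonds change, the synchronicity at the transition state of the phenoxy member, 0.66, is larger than that at the transition state of the trimethylsiloxy member, 0.56.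

At the end of the step, the reaction energy in electronic energy between the separate, relaxed molecules of the two sides at ωB97M-V/def2-TZVP//B3LYP-D3(BJ)/def2-SVP in the gas phase for the phenoxy member, -66.3 kcal/mol, is higher than that for the trimethylsiloxy member, -67.5 kcal/mol. Finally, for the barrier once more, the barrier in electronic energy above the separated molecules at B3LYP-D3(BJ)/def2-SVP in the gas phase for the phenoxy member, 8.0 kcal/mol, is higher than that for the trimethylsiloxy member, 3.3 kcal/mol.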